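`Fc1cccc([C:5]#[N+:7][O-:9])c1.COC[C:6]#[CH:8]>>COC[c:6]1[c:5](-c2cccc(F)c2)[n:7][o:9][cH:8]1`

`Fc1cccc([C:5]#[N+:7][O-:9])c1.FC(F)(F)[C:6]#[CH:8]>>Fc1cccc(-[c:5]2[n:7][o:9][cH:8][c:6]2C(F)(F)F)c1`

As drawn, from left to right, either reaction is a 1,3-dipolar cycloaddition of a nitrile oxide to an alkyne.

What stays the same in both reactions is the nitrile oxide, a benzene ring with a fluorine atom meta to the chain C5, N7, O9. In that chain C5 is bonded to a ring carbon and joined to N7 by a triple bond, N7 carries a formal positive charge, and O9, bonded to N7 alone, carries a formal negative charge. The partner in each case is a terminal alkyne: C6 and C8 are joined by a triple bond, and C8 bears the one hydrogen. In both reactions two bonds form, C5-C6 and O9-C8, and none is drawn as breaking. The C5-N7 and C6-C8 triple bonds stand in the product as bonds of the new ring. The one group that is changed is attached to C6, an atom of the new bond C5-C6. In the methoxymethyl member it is a methylene carbon linked through an oxygen atom to a methyl group; in the trifluoromethyl member it is a carbon bearing three fluorine atoms. Each product is a neutral isoxazole, a five-membered ring of C5, N7, O9, C8 and C6. In it C5 bears the fluorophenyl ring, C6 bears the changed group, and C8 bears the hydrogen.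

A gap is called only where it is larger than 1.0 kcal/mol; the level and the medium stay the same throughout: B3LYP-D3(BJ)/def2-SVP, in the gas phase; both members' barriers are counted from the separated molecules; both kinds of energy rest on the geometries computed at B3LYP-D3(BJ)/def2-SVP, and the harmonic frequencies are computed there too; 298.15 K and 1 atm, ideal gas, are the conditions of the free energies; the free energy, unlike the electronic energy, counts that two separate molecules give up free motion to reach one saddle point. The barriers in electronic energy are 9.8 kcal/mol for the methoxymethyl member and 7.2 kcal/mol for the trifluoromethyl member: the two lie 2.6 kcal/mol apart, and the trifluoromethyl member has the lower barrier. In free energy the calculation gives 22.8 kcal/mol for the methoxymethyl member and 19.1 kcal/mol for the trifluoromethyl member: the two lie 3.7 kcal/mol apart, and the trifluoromethyl member has the lower barrier. With the change of the kind of energy the methoxymethyl member's barrier moves by +13.0 kcal/mol and the trifluoromethyl member's by +11.9 kcal/mol; the gap between the two, counted as the trifluoromethyl member's barrier less the methoxymethyl member's, changes from -2.6 kcal/mol to -3.7 kcal/mol, by 1.1 kcal/mol. Over 182 counted pairs, made of 139 reactions of this class, 12.2 kcal/mol is the median size of a barrier's move and 0.6 kcal/mol that of a gap's; eight of ten gaps move by 1.2 kcal/mol or less; among the 99 pairs with a called gap in electronic energy the order is the same in free energy for 81, the other way round for 1 and too close to call for 17; this pair is among those counted. When a further pair of the class is taken up, take the gap in electronic energy as the estimate of the gap in free energy, usually to within 1.2 kcal/mol; against a gap's 0.6 kcal/mol, a barrier's own median move is 12.2 kcal/mol: twice as much or more; how true the harmonic treatment is lies outside these numbers. This pair's gap moves by 1.1 kcal/mol, within the allowance of 1.2 kcal/mol; the pair's order holds: the trifluoromethyl member has the lower barrier in electronic energy and in free energy.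

How often such an estimate holds was counted on some computed cases of the class; for further cases it may hold less often.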